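Study note, straight from the drawing: in `O=C(O)[C@H:5]1[CH-:1][N@H+:8]1O>>O=C(O)/[CH:5]=[CH:1]\[NH:8]O`, C5 carries a carboxylic acid group and one hydrogen, N8 carries a hydroxyl group and one hydrogen, and C1 carries one hydrogen and a negative charge. This step is classed by the bonds that change in it: a carbon-nitrogen bond breaks and a carbon-carbon single bond becomes a double bond; the other members are steps that start from one molecule, taken from a public data set and computed anew, that share this pattern. Of a structure only the changing bonds, and which of them have an atom in common, decide on membership; 10 non-hydrogen atoms is the largest member's size.

The reactant is a single molecule, neutral overall, built on a three-membered ring of C1, C5 and N8. N8 has the positive charge and is bonded directly to C1, the negative end. C5 and N8 are both drawn as stereocentres. N8-C5, the bond that breaks, joins the positive nitrogen to the carbon with the acid group, and its loss opens the ring. C1-C5 rises to a double bond. The product is an open-chain molecule with no formal charges. Its new double bond joins C5, bearing one hydrogen and the acid group, to C1, bearing one hydrogen and N8. N8 now bears a hydrogen and a hydroxyl group and has C1 as its one carbon neighbour. The acid group and N8 stand cis across the double bond as drawn.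

One level throughout, B3LYP-D3(BJ)/def2-SVP, gas phase, geometries and harmonic frequencies included; in this class one molecule passes through the saddle point; each barrier is taken from the minimum at the reactant end of the path. No vibration is ever at rest; what all of them keep at absolute zero is the zero-point energy, and its change enters the barrier. This step's barrier is 5.5 kcal/mol in electronic energy and 4.4 kcal/mol with zero-point energy: a correction of -1.1 kcal/mol. 74 steps counted for the class: a median correction of -1.1 kcal/mol, four in five between -1.4 kcal/mol and -0.7 kcal/mol; this step's correction lies inside that range. An estimate for a further step of the class: its electronic barrier with 1.1 kcal/mol taken off, give or take 0.4 kcal/mol; at least four counted steps in five bear that out. 5.5 kcal/mol less 1.1 kcal/mol leaves 4.4 kcal/mol; computed: 4.4 kcal/mol; the gap, 0.0 kcal/mol, lies inside the margin.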